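In `C[C@]1(O)C[C@@H]2[C@@H]([C@H]1[CH:9]=[O:8])[C@@](CC=C(C2=O)CO)(CCC=C(C)C)C.C1C[N:7]([C@@H](C1)[C:5]([OH:2])=O)/[CH:10]=[CH:6]/C>>[C@]1(CCC=C(C)C)(CC=C(C(=O)[C@@H]2C[C@@](O)(C)[C@H]([C@H:9]([OH:8])[C@@H:6](/[CH:10]=[N+:7]3\CCC[C@H]3[C:5](=O)[O-:2])C)[C@H]21)CO)C`, C9 is the carbon of an aldehyde group, bonded to O8 and to a ring carbon of the substrate. In the propanal proline enamine, C6 bears a methyl group and is double-bonded to C10, and C10 is bonded to the ring nitrogen N7. C5 is the carbon of the carboxylic acid group on the ring carbon next to N7, and H2-O2 is the hydroxyl bond of that acid. The drawing shows an addition of a proline enamine to an aldehyde. Between the two sides, C9-C6 forms, O8-H2 forms and H2-O2 breaks. C10-C6 becomes a single bond, N7-C10 becomes a double bond and C9-O8 falls to a single bond. In the product N7 carries a formal positive charge and O2 a formal negative charge. How high is the saddle point of this step? How far does that number shift with the kind of energy, and with the zero of the count?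

For the answers, the measure is gas-phase electronic energy, from the isolated molecules, where nothing else is named. OrbMol v2 (a neural network potential) provided both energies and geometries. On that footing this step has a barrier of 2.3 kcal/mol in electronic energy above the isolated molecules. The path started from a single initial conformer.

Next comes the kind of energy. The treatment of soft vibrations used below places each vibration between an oscillator and a free rotor, and the softer the vibration, the closer to the rotor. Free energy (298 K and 1 atm, Grimme's treatment of low modes) in place of electronic energy raises the barrier from the isolated molecules by 18.0 kcal/mol. The step then has a barrier of 20.3 kcal/mol in free energy above the separate molecules.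

From where is a barrier between two partners counted? The separate molecules offer one zero, and the minimum that the two partners form offers the other. From the two partners' complex the electronic barrier is 12.2 kcal/mol higher than from the separated molecules. The same saddle point has a barrier of 14.5 kcal/mol in electronic energy above the two partners' complex. In free energy it has a barrier of 16.6 kcal/mol in free energy above the partners' complex.

What remains is where the step goes. This reaction has a reaction energy of -1.0 kcal/mol in electronic energy from one end of the path to the other (from the complex, not from the isolated molecules). The potential mimics ωB97M-V in def2-TZVPD. To match DFT on similar steps, the energy of the saddle point was lowered by three tenths of a kcal/mol. Zero-point energy is missing from the electronic energies, and a hydrogen moves in this step. The drawing leaves out a hydrogen bond from a hydroxyl hydrogen of the substrate to O8, present at the saddle point and at the end.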